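`[CH:8]#[N+:6][CH2-:7].c1ccc(CC[C:3]#[CH:4])cc1>>c1ccc(CC[C:3]2=[CH:4][CH2:7][N:6]=[CH:8]2)cc1`

`[CH:8]#[N+:6][CH2-:7].CC(=O)N(C)C[C:3]#[CH:4]>>CC(=O)N(C)C[C:3]1=[CH:4][CH2:7][N:6]=[CH:8]1`

The two reactions shown share their class: either one, taken from left to right as drawn, is a 1,3-dipolar cycloaddition of a nitrile ylide to an alkyne.

Same in both: the left-hand side holds the nitrile ylide, with C8 bearing one hydrogen, N6 in the middle with a formal positive charge, and C7 as the methylene end with a formal negative charge. Beside it stands a terminal alkyne, its triple bond between C3 and C4, with the hydrogen on C4. The right-hand side is one neutral molecule, a five-membered ring with one nitrogen in it. New on the right, for both members: C8-C3 and C7-C4, the two bonds that close the ring. C3-C4, triple on the left, is drawn double on the right, and the carbon-nitrogen triple bond of the ylide is drawn double too. No pair of atoms bonded on the left comes apart, and both formal charges are gone.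

One group differs. The benzyl member carries a benzyl group; the acetyl(methyl)amino member carries an acetyl(methyl)amino group, whose nitrogen bears a methyl and an acetyl. In each member that group sits on a methylene bound to C3, on the alkyne on the left and on the ring on the right. So it stands on no atom whose bonds change and next to none: one methylene lies between it and C3.

Either member's reaction energy is a difference between the separate, relaxed molecules of the two sides: right-hand side less left-hand side; a difference of 1.0 kcal/mol or less is too close to call; above that, the lower reaction energy is the more negative or less positive one; the structures of reactants and products were optimised once, in the gas phase, and both media use them; the reaction energies compared are electronic ones, from the single level B3LYP-D3(BJ)/def2-SVP.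

The reaction energies in the gas phase are -92.8 kcal/mol (the benzyl member) and -94.6 kcal/mol (the acetyl(methyl)amino member): a difference of 1.8 kcal/mol, and the acetyl(methyl)amino member lies lower.

In a conductor-like polarizable continuum model of toluene the reaction energy of the benzyl member is -91.9 kcal/mol and that of the acetyl(methyl)amino member -93.8 kcal/mol: the acetyl(methyl)amino member is lower in reaction energy by 1.9 kcal/mol.

Run the acetyl(methyl)amino member's reaction forwards and the benzyl member's backwards, on paper: the energy of that exchange is the acetyl(methyl)amino member's reaction energy less the benzyl member's.

The shifts from the gas phase to the conductor-like model of toluene are +0.9 kcal/mol (the benzyl member) and +0.8 kcal/mol (the acetyl(methyl)amino member): the difference goes from -1.8 kcal/mol to -1.9 kcal/mol, a change of 0.1 kcal/mol.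

The count for this class covers 330 pairs built from 305 reactions: the median sizes are 0.6 kcal/mol for the shift of a reaction energy and 0.2 kcal/mol for the change of a difference; in eight pairs out of ten the change stays at 0.3 kcal/mol or less; ranking is possible in the gas phase for 193 pairs: in the conductor-like model of toluene the ranking comes out the same in 183, opposite in none, too close to call in 10; this pair was itself counted for the class.

Looking ahead to the next pair of this class, take the difference as it stands in the gas phase and use that value in the conductor-like model of toluene: eight pairs out of ten stay within 0.3 kcal/mol; in 183 of the 193 ranked pairs the lower member stays the same; single reaction energies are shifted at least twice as much, 0.6 kcal/mol against 0.2 kcal/mol in the median; the counts compare one setting with the other and give no verdict on the continuum model.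

Carried over unchanged, this pair's difference would be off by 0.1 kcal/mol, within the 0.3 kcal/mol allowed; the ranking is the same both times: the acetyl(methyl)amino member lies lower in the gas phase and in the conductor-like model of toluene.

How often such an estimate holds was counted on some computed cases of the class; for further cases it may hold less often.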